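`CC(=O)[C:1](C)=[N+:2]=[N-:8].C[CH:7]=[S:3]`

C1-S3 and N8-C7 are the two bonds that have to be made in `CC(=O)[C:1](C)=[N+:2]=[N-:8].C[CH:7]=[S:3]>>CC(=O)[C@:1]1(C)[N:2]=[N:8][C@@H:7](C)[S:3]1`. As drawn, from left to right, this step is a 1,3-dipolar cycloaddition of a diazo compound to a thiocarbonyl group. C1-N2 drops to a single bond. S3-C7 drops to a single bond as well.

Take nothing here on trust, not even the labels. C1 carries a methyl group and an acetyl group, and it is joined to N2, with N8 at the open end of the chain. C7 carries a methyl group and one hydrogen, and S3 is double-bonded to it. S3 ends up bonded to C1, and C7 ends up bonded to N8. C1, N2, N8, C7 and S3 make up the drawn ring of five atoms, which holds a double bond between N2 and N8. C1 and C7 are both stereocentres in that ring.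

A drawing only names atoms, so everything further has to come from the calculation. Unless something else is named, barriers are counted from the complex of the two partners and given in electronic energy, in the gas phase, at B3LYP-D3(BJ)/def2-SVP. By bond order is meant the Wiberg bond order in the IAO basis.

Take C1-S3 and N8-C7: what do they measure at a point near the start? 2% of the way along the stretch of the path in which the bonds change, the electronic energy at B3LYP-D3(BJ)/def2-SVP in the gas phase lies 3.9 kcal/mol above the complex of the two partners; C1-S3 measures 2.90 Å (bond order 0.05), N8-C7 measures 2.77 Å (0.06).

Where, then, does the transition state lie? The transition state lies at 51% of the stretch of the path in which the bonds change. The reacting atoms C1, N2, N8, C7 and S3 form a ring of five atoms at this transition state, and the shape is s-cis: the non-reacting carbonyl group on C1 has its oxygen on the same side of its bond to C1 as the double bond C1-N2.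

And how high does that transition state stand? The calculation gives a 10.7 kcal/mol barrier above the complex of the two partners, in electronic energy at B3LYP-D3(BJ)/def2-SVP in the gas phase; beside it stands an 11.8 kcal/mol barrier above the complex of the two partners, in electronic energy at ωB97M-V/def2-TZVP//B3LYP-D3(BJ)/def2-SVP in the gas phase.

How far have the two forming bonds come there, by their bond orders? The two forming bonds have made 35% of their change in bond order at the transition state, on average: by that measure (under 40% early, over 60% late) it is early; where it lies on the way, in per cent of the stretch, is another measure. The path has a single stage. The same four atoms, C1, S3, N8 and C7, stay in view from here on, and the acetyl group on C1 takes no new bond of its own in the drawing.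

Now C1-S3 and N8-C7 again: what do they measure at a point close to the other end of the stretch? 99% of the way along the stretch of the path in which the bonds change, the electronic energy at B3LYP-D3(BJ)/def2-SVP in the gas phase lies 11.9 kcal/mol below the complex of the two partners; C1-S3 measures 2.02 Å (bond order 0.84), N8-C7 measures 1.50 Å (0.97). At 99% of that stretch the path is not yet at its end: the energy there lies 4.3 kcal/mol above the minimum at the product end of the path. The step comes out with a reaction energy of -16.2 kcal/mol between the minima at the two ends of the path, in electronic energy at B3LYP-D3(BJ)/def2-SVP in the gas phase. B3LYP-D3(BJ)/def2-SVP puts this step's reaction energy too high: on the same geometries ωB97M-V/def2-TZVP gives -24.6 kcal/mol.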